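When a sulfonyl azide adds to an alkyne with a methyl group on one carbon and an ethyl group on the other, which way round does it go, and how far apart do the two ways lie?

Let us take that slowly, and begin with the drawings. The azide `CS(=O)(=O)[N:5]=[N+:3]=[N-:7]` carries its methanesulfonyl group on N5, N3 stands in the middle, and N7 is the bare end of the chain. The alkyne `CC[C:2]#[C:6]C` has the ethyl group on C2 and the methyl group on C6. Mark those four reacting atoms with your pen: N5 and N7 on one molecule, C2 and C6 on the other.

Now you can see the fork. Each end of the azide can reach either carbon of the triple bond, and there are exactly two ways to pair them. Path 1 is drawn as `CS(=O)(=O)[N:5]=[N+:3]=[N-:7].CC[C:2]#[C:6]C>>CC[c:2]1[n:7][n:3][n:5](S(C)(=O)=O)[c:6]1C`. Here N5-C6 forms and N7-C2 forms. The product is `CCc1nnn(S(C)(=O)=O)c1C`, with the sulfonyl-bearing nitrogen beside the carbon that holds the methyl group. Path 2 is drawn as `CS(=O)(=O)[N:5]=[N+:3]=[N-:7].CC[C:2]#[C:6]C>>CC[c:2]1[n:5](S(C)(=O)=O)[n:3][n:7][c:6]1C`. Here N5-C2 forms and N7-C6 forms. The product is `CCc1c(C)nnn1S(C)(=O)=O`, with the sulfonyl-bearing nitrogen beside the carbon that holds the ethyl group. On either path two bonds form, and a five-membered ring closes.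

What would one expect from these structures alone? The forecaster reasoned that methyl and ethyl would act on the triple bond almost equally. It reasoned that neither end of the azide would then have an electronic reason to pick one carbon. The forecaster thought that the sulfonyl end would sit slightly more comfortably beside the methyl-bearing carbon. The forecaster judged that ethyl was only a little larger than methyl, and that this effect would be very small. The forecaster expected that the two barriers would come out about the same.

Energies are given in electronic energy at ωB97M-V/def2-TZVP//B3LYP-D3(BJ)/def2-SVP in the gas phase and a barrier is counted from the separated molecules, unless something else is named. On the two barriers, the blind forecast that the two barriers would come out about the same holds: the barrier in electronic energy above the separated molecules at ωB97M-V/def2-TZVP//B3LYP-D3(BJ)/def2-SVP in the gas phase on path 1, 19.1 kcal/mol, and that on path 2, 19.3 kcal/mol, are about the same.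

Next come the saddle points themselves. For the bonds and atoms there, charges are IAO charges and bond orders are Wiberg bond orders in the IAO basis, at B3LYP-D3(BJ)/def2-SVP. Follow path 1 along, with N5 heading for C6 and N7 heading for C2. N5-C6 has covered 17% of the way to its product bond order at the transition state of path 1, and N7-C2 has covered 25% of the way to its product bond order. Path 2 swaps the partners, with N5 heading for C2 and N7 heading for C6. N5-C2 has covered 18% of the way to its product bond order at the transition state of path 2, and N7-C6 has covered 24% of the way to its product bond order. As for the position of these saddle points along the way, the transition state is early in both paths.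

So how do the two paths stand against each other? The barrier in electronic energy above the separated molecules at ωB97M-V/def2-TZVP//B3LYP-D3(BJ)/def2-SVP in the gas phase of path 2 and that of path 1 lie 0.2 kcal/mol apart, which counts as about the same. Path 1 and path 2 lie too close to name a winner.

You may still ask what the atoms look like at these saddle points. Take the carbon bonding to N5, then the one bonding to N7. Path 1 has C6 with a charge of 0.02 e at the transition state of path 1 and C2 with a charge of -0.06 e. Path 2 has C2 with a charge of 0.01 e at the transition state of path 2 and C6 with a charge of -0.05 e. Turning to the azide ends, the two paths are about the same in the charge on N5 and the charge on N7, all at the transition state.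

What about the far end of each path, the two ring products? The reaction energy in electronic energy between the separate, relaxed molecules of the two sides at ωB97M-V/def2-TZVP//B3LYP-D3(BJ)/def2-SVP in the gas phase on path 1, -65.3 kcal/mol, and that on path 2, -65.5 kcal/mol, are about the same.

One more pair of barriers is worth a look, from the method that gave the geometries. The barrier in electronic energy above the separated molecules at B3LYP-D3(BJ)/def2-SVP in the gas phase on path 1, 12.9 kcal/mol, and that on path 2, 13.1 kcal/mol, are about the same.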